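Notes to self, for later. The forecaster could see the structures, the bonds that change, the level, the medium and what was asked. It could see no number of the calculation: no energy, no length, no bond order. Everything it said starts from the drawing alone. The step as drawn: `[CH:3]#[N+:7][NH-:9].C[C:4]#[C:6]C1CCCC1>>C[c:4]1[nH:9][n:7][cH:3][c:6]1C1CCCC1`. The step drawn here, read from left to right, is a 1,3-dipolar cycloaddition of a nitrile imine to an alkyne. Partner A is `[CH:3]#[N+:7][NH-:9]`, which bears C3, N7 and N9, and partner B is `C[C:4]#[C:6]C1CCCC1`, which bears C4 and C6.

Reading the drawing: partner A is a three-atom chain, with C3 triply bonded to N7 and N7 singly bonded to N9. N7 carries the formal plus charge and N9 the formal minus. C3 bears one hydrogen, and so does N9. In partner B, C4 and C6 share the triple bond, C4 bears a methyl group and C6 bears a cyclopentyl group. Two bonds form, C3-C6 and N9-C4, and they close a five-membered ring made of C3, N7, N9, C4 and C6. In the product that ring carries the methyl group on C4, the cyclopentyl group on C6 and the hydrogen on N9.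

The forecaster reasoned that alkyl groups on both alkyne carbons would leave the triple bond unactivated. It expected a somewhat sluggish partner and guessed its barrier from that. The forecaster thought C3 would be the more reactive end of partner A. It expected the bond at C3 to be shorter at the transition state than the bond at N9. The forecaster argued that a strongly exothermic ring closure should put the transition state early. It expected both forming bonds to be still long there.

Now the saddle point, one forming bond at a time. The optimised structure has C3-C6 at 2.27 Å at the transition state, and the forecast of 2.20 Å for C3-C6 turned out 0.07 Å too short, which counts as a hit. On the nitrogen side stands N9-C4 at 2.52 Å; the forecast of 2.45 Å for N9-C4 turned out 0.07 Å too short, which counts as a hit. In the finished ring these bonds are C3-C6 at 1.42 Å at the product end of the path and N9-C4 at 1.37 Å.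

Bond orders are Wiberg bond orders in the IAO basis and charges are IAO charges, at B3LYP-D3(BJ)/def2-SVP. How far have the bonds come by the saddle point? The transition state has C3-C6 with a bond order of 0.24 at the transition state and N9-C4 with a bond order of 0.17. Within the partners the same structure has C3-N7 with a bond order of 2.10, N7-N9 with a bond order of 1.50 and C6-C4 with a bond order of 2.56. In terms of progress, C3-C6 has covered 18% of the way to its product bond order, and N9-C4 has covered 13% of the way to its product bond order. On average the two forming bonds stand at 16% of their change in bond order, alongside a synchronicity of 0.86 at the transition state. Along the path the bonds change in one stage. The blind forecast that the transition state would be early holds: the transition state is early.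

On to the energy of the step. Unless the sentence names something else, read every energy as electronic energy at ωB97M-V/def2-TZVP on geometries from B3LYP-D3(BJ)/def2-SVP in the gas phase and every barrier as measured from the complex of the two partners. Reaching the saddle point means reshaping both partners, and the electronic distortion energy of partner B at B3LYP-D3(BJ)/def2-SVP in the gas phase, 7.2 kcal/mol, is smaller than that of partner A, 10.9 kcal/mol. Against that cost stands an electronic interaction energy of -10.1 kcal/mol between the two distorted partners at the transition state at B3LYP-D3(BJ)/def2-SVP in the gas phase. On the frontier orbitals, the gap from the HOMO of partner B to the LUMO of partner A at B3LYP-D3(BJ)/def2-SVP, 6.0 eV, is smaller than the gap from the HOMO of partner A to the LUMO of partner B at B3LYP-D3(BJ)/def2-SVP, 7.6 eV. Over the whole path the calculation arrives at a reaction energy that comes to -102.4 kcal/mol between the minima at the two ends of the path, in electronic energy at ωB97M-V/def2-TZVP//B3LYP-D3(BJ)/def2-SVP in the gas phase.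

Last comes the barrier. Level after level on the same structures (the saddle point and the minima on both sides, from B3LYP-D3(BJ)/def2-SVP), the barrier in electronic energy above the complex of the two partners in the gas phase reads 13.4 kcal/mol at B3LYP-D3(BJ)/def2-SVP, 15.1 kcal/mol at M06-2X/6-311+G(d,p), 13.0 kcal/mol at PBE0-D3(BJ)/def2-SVP, 16.0 kcal/mol at ωB97X-D/6-311+G(d,p) and 15.0 kcal/mol at ωB97M-V/def2-TZVP. The blind forecast of 14.0 kcal/mol for the barrier in electronic energy above the complex of the two partners at ωB97M-V/def2-TZVP//B3LYP-D3(BJ)/def2-SVP in the gas phase turned out 1.0 kcal/mol too low, which counts as a hit.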